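Let us put on the board what the forecaster could see, and what not. It had the two drawn structures, the list of bonds that change, the method and the medium. It had no number from any calculation. The reactant is `[H]/N=[C:7]([C:8](=C)C)/[CH:2]=[CH:4]/N` and the product is `C=[C:8](C)[CH:4](N)[CH:2]=[C:7]=N`.

We read the drawings ourselves. In the reactant C7 carries the imine nitrogen, the isopropenyl carbon C8 and the chain carbon C2. C4 carries the amino group. In the product C8 sits on C4. So C7-C8 breaks and C8-C4 forms. C2-C4 drops to a single bond, and C7-C2 rises to a double bond. The reacting atoms C7, C8, C4 and C2 make a ring of four atoms at the transition state.

Now the forecaster's reasoning. The forecaster reasoned that a carbon group shifting over a three-atom unsaturated unit should be costly, since the migrating carbon would have to be shared between C7 and C4 at once. It thought the amino group on C4 and the imine nitrogen on C7 would ease the shift somewhat as a push-pull pair. It reasoned that the vinyl unit of the migrating group could spread some electron density as well. From this it expected a barrier brought down somewhat by those helpers. For the geometry the forecaster expected both partial bonds to be long, with the forming one the longer of the two. The forecaster judged that the product should be less stable than the reactant, and it guessed a central transition state.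

Then the calculation. At the saddle point it gives 1.98 Å for C8-C4 and 1.92 Å for C7-C8 at the transition state. To ask how much bonding is left in each we need a definition: by bond order is meant the Wiberg bond order in the IAO basis, by charge the IAO charge, at B3LYP-D3(BJ)/def2-SVP on the data set's geometries. With that, the calculation gives a C8-C4 bond order of 0.47 at the transition state and a C7-C8 bond order of 0.49. On how far each has come: C8-C4 stands at 48% of its change in bond order, and C7-C8 stands at 50% of its change in bond order. The two chain bonds of the ring show a C7-C2 bond order of 1.50 and a C2-C4 bond order of 1.15.

Now the heights, and a word on convention: barriers are counted from the reactant as the data set optimised it on its own; unless something else is named they are given in electronic energy, in the gas phase, at B3LYP-D3/TZVP. The energies are the RGD1 data set's own, at B3LYP-D3/TZVP; the set assigned the saddle point to this reaction with a trained classifier and reports no path followed from it at a DFT level; bond orders and charges are ours, at B3LYP-D3(BJ)/def2-SVP on the data set's geometries. For the forward step the calculation gives a 74.0 kcal/mol barrier in electronic energy at B3LYP-D3/TZVP in the gas phase (above the reactant as the data set optimised it on its own). Between the two sides it gives a reaction energy of 17.3 kcal/mol in electronic energy at B3LYP-D3/TZVP in the gas phase (between the molecules of the two sides, each as the data set optimised it on its own). For the way back it gives a reverse barrier of 56.6 kcal/mol in electronic energy at B3LYP-D3/TZVP in the gas phase (above the product as the data set optimised it on its own).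

We go through the items one by one. On the forming bond: the blind forecast of 2.20 Å for C8-C4 at the transition state came out 0.22 Å too long. On the breaking bond: the forecast of 2.10 Å for C7-C8 came out 0.18 Å too long. On where the saddle point lies: the blind forecast that the transition state would be central holds: the saddle point is central. On the height: the blind forecast of 42.0 kcal/mol for the barrier in electronic energy at B3LYP-D3/TZVP in the gas phase (above the reactant as the data set optimised it on its own) came out 32.0 kcal/mol too low.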